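`COC(OC)[C@H:1]([CH:6]=[CH2:9])[N+:3](C)(C)[O-:8]>>COC(OC)/[CH:1]=[CH:6]/[CH2:9][O:8][N:3](C)C`

`C[N+:3](C)([C@@H:1](c1ccccc1)[CH:6]=[CH2:9])[O-:8]>>C[N:3](C)[O:8][CH2:9]/[CH:6]=[CH:1]/c1ccccc1`

The two reactions shown share their class: either one, taken from left to right as drawn, is a [2,3]-Meisenheimer rearrangement of an allylic amine oxide.

Both reactions share one frame of reacting atoms. On each left-hand side, C1 carries N3 and a vinyl unit made up of C6 and C9, while N3 bears two methyl groups and O8. N3 is drawn with a formal positive charge and O8 with a formal negative one. Each right-hand side is a neutral molecule in which O8 links N3 to the methylene carbon C9, with C9 bonded to C6 and C6 to C1. Between the two sides, C9-O8 forms and C1-N3 breaks; C9-C6 drops to a single bond and C6-C1 rises to a double bond, and both formal charges are gone. The one group that is changed stands on C1: in the dimethoxymethyl member it is a carbon bearing two methoxy groups, and in the phenyl member it is a benzene ring attached through one ring carbon. On each side it sits directly on C1, an atom whose bonds change: on the left-hand side beside N3 and C6, on the right-hand side at one end of the double bond to C6.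

Structures are not part of the comparison: reactants and products are those optimised at B3LYP-D3(BJ)/def2-SVP for both levels; right-hand side less left-hand side, taken between the reactant and the product, each at its lowest located minimum: that is either member's reaction energy; the reaction energies compared are electronic ones, for the gas phase; lower means more negative or less positive, and a lower member is named only where the two differ by more than 1.0 kcal/mol.

The reaction energies at B3LYP-D3(BJ)/def2-SVP are -14.2 kcal/mol (the dimethoxymethyl member) and -18.4 kcal/mol (the phenyl member), so that the phenyl member lies 4.2 kcal/mol lower.

The dimethoxymethyl member's reaction energy at ωB97M-V/def2-TZVP amounts to -11.5 kcal/mol, the phenyl member's to -14.3 kcal/mol; the phenyl member's reaction energy is the lower of the two, by 2.8 kcal/mol.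

Subtracting the dimethoxymethyl member's reaction energy from the phenyl member's gives the energy of a formal exchange: the phenyl member's reaction forwards, the dimethoxymethyl member's backwards.

Putting ωB97M-V/def2-TZVP in place of B3LYP-D3(BJ)/def2-SVP shifts the dimethoxymethyl member's reaction energy by +2.7 kcal/mol and the phenyl member's by +4.1 kcal/mol: the difference goes from -4.2 kcal/mol to -2.8 kcal/mol, a change of 1.4 kcal/mol.

For 128 counted pairs from 81 reactions of the class, the median shift of a reaction energy is 2.7 kcal/mol in size, the median change of a difference 0.7 kcal/mol; eight in ten differences change by 1.2 kcal/mol or less; a lower member can be named at B3LYP-D3(BJ)/def2-SVP in 81 pairs: at ωB97M-V/def2-TZVP the same member is lower in 63, the other in none, and the call is too close in 18; this pair was itself counted for the class.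

Given a further pair from this class, take the difference as it stands at B3LYP-D3(BJ)/def2-SVP and use that value at ωB97M-V/def2-TZVP: eight pairs out of ten stay within 1.2 kcal/mol; in 63 of the 81 ranked pairs the lower member stays the same; for a single reaction energy the median shift is 2.7 kcal/mol: at least twice a difference's 0.7 kcal/mol; agreement between the two settings is counted; the accuracy of either level is a separate matter.

For this pair the rule is off by 1.4 kcal/mol, a miss outside the 1.2 kcal/mol that covers eight pairs in ten; the ranking is the same both times: the phenyl member lies lower at B3LYP-D3(BJ)/def2-SVP and at ωB97M-V/def2-TZVP.

How often such an estimate holds was counted on some computed cases of the class; for further cases it may hold less often.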